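`COc1ccc([C:8]([CH2:1][CH2:3][CH:6]=[CH2:4])=[CH2:2])cc1`

A: The bonds at stake are C4-C2, which forms, and C3-C1, which breaks, in `COc1ccc([C:8]([CH2:1][CH2:3][CH:6]=[CH2:4])=[CH2:2])cc1>>COc1ccc([C:8](=[CH2:1])[CH2:2][CH2:4][CH:6]=[CH2:3])cc1`.

B: What happens to the other bonds among the reacting atoms?

A: Read off the drawing, C6-C3 rises to a double bond and C1-C8 rises to a double bond, while C4-C6 drops to a single bond and C8-C2 drops to a single bond. The aryl ring with its methoxy group stands on C8 on both sides.

B: What do we call this step, then?

A: As drawn, from left to right, this step is a Cope rearrangement. The molecules on the two sides of this step are the same, though atoms have changed places: the step is degenerate.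

B: What shape does the transition state take?

A: In the calculation the reacting atoms form a ring of six atoms, in a boat.

B: How high does that saddle point stand? And how many numbers go by the name of its barrier?

A: Start from one convention. Here the level is ωB97M-V/def2-TZVP//B3LYP-D3(BJ)/def2-SVP in the gas phase, energies are told in electronic energy and a barrier is measured from the reactant at its lowest located minimum, save where something else is named. The step has a barrier that comes to 44.2 kcal/mol above the reactant at its lowest located minimum, in electronic energy at ωB97M-V/def2-TZVP//B3LYP-D3(BJ)/def2-SVP in the gas phase.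

B: That is the bare electronic energy. Where does zero-point energy place it?

A: The step shows a barrier that comes to 43.1 kcal/mol above the reactant at its lowest located minimum, in electronic energy with zero-point energy at ωB97M-V/def2-TZVP//B3LYP-D3(BJ)/def2-SVP in the gas phase.

B: And the enthalpy?

A: The enthalpy of activation is the difference in enthalpy between the transition state and the reactant. The step comes out with a barrier that comes to 42.5 kcal/mol above the reactant at its lowest located minimum, in enthalpy at ωB97M-V/def2-TZVP//B3LYP-D3(BJ)/def2-SVP in the gas phase.

B: Free energy next?

A: The harmonic treatment gives a barrier that comes to 44.6 kcal/mol above the reactant at its lowest located minimum, in free energy (harmonic, 1 atm) at ωB97M-V/def2-TZVP//B3LYP-D3(BJ)/def2-SVP in the gas phase.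

B: What about the low modes?

A: Treated after Grimme, they give a barrier that comes to 44.0 kcal/mol above the reactant at its lowest located minimum, in free energy (low modes after Grimme, 1 atm) at ωB97M-V/def2-TZVP//B3LYP-D3(BJ)/def2-SVP in the gas phase.

B: Which values go with the other standard state?

A: The harmonic treatment gives a barrier that comes to 44.6 kcal/mol above the reactant at its lowest located minimum, in free energy (harmonic, 1 M) at ωB97M-V/def2-TZVP//B3LYP-D3(BJ)/def2-SVP in the gas phase. The Grimme treatment gives a barrier that comes to 44.0 kcal/mol above the reactant at its lowest located minimum, in free energy (low modes after Grimme, 1 M) at ωB97M-V/def2-TZVP//B3LYP-D3(BJ)/def2-SVP in the gas phase.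

B: All of that rests on one level. What do the same geometries give at other levels?

A: One set of structures, the saddle point and the minima on both sides as optimised at B3LYP-D3(BJ)/def2-SVP, gives a barrier in electronic energy above the reactant at its lowest located minimum in the gas phase of 38.0 kcal/mol at B3LYP-D3(BJ)/def2-SVP, 41.1 kcal/mol at B3LYP/6-31G(d), 42.1 kcal/mol at M06-2X/def2-TZVP, 44.8 kcal/mol at ωB97X-D/def2-TZVP and 44.2 kcal/mol at ωB97M-V/def2-TZVP.

B: How does each compare with the level of the geometries themselves?

A: Take them in turn. Set against B3LYP-D3(BJ)/def2-SVP, B3LYP/6-31G(d)//B3LYP-D3(BJ)/def2-SVP raises the barrier, counted from the reactant at its lowest located minimum, by 3.1 kcal/mol; both barriers are in electronic energy in the gas phase. Next, set against B3LYP-D3(BJ)/def2-SVP, M06-2X/def2-TZVP//B3LYP-D3(BJ)/def2-SVP raises the barrier, counted from the reactant at its lowest located minimum, by 4.1 kcal/mol; both barriers are in electronic energy in the gas phase. Then, set against B3LYP-D3(BJ)/def2-SVP, ωB97X-D/def2-TZVP//B3LYP-D3(BJ)/def2-SVP raises the barrier, counted from the reactant at its lowest located minimum, by 6.8 kcal/mol; both barriers are in electronic energy in the gas phase.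

B: Where does the step lead?

A: The step has a reaction energy of -2.1 kcal/mol between the minima at the two ends of the path, in electronic energy at B3LYP-D3(BJ)/def2-SVP in the gas phase. The path closes with a reaction energy of -2.1 kcal/mol between the minima at the two ends of the path, in electronic energy at ωB97M-V/def2-TZVP//B3LYP-D3(BJ)/def2-SVP in the gas phase.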